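How far along its path does the saddle point of the step `C[O:6][C@@:9]1(CC(F)(F)F)[N:2]=[N:8]1>>C[O:6][C:9]CC(F)(F)F.[N:2]#[N:8]` lie, and does this step go with its class in that respect?

The bonds to be made and broken come straight off the drawing: C9-N2 breaks and C9-N8 breaks, and these two are the only bonds that go. C9 is the one atom common to the two of them. The third bond of the ring, N2-N8, stays between its two atoms: it is drawn as a double bond in the reactant and as a triple bond in the product `N#N`. As drawn, from left to right, this step is a loss of dinitrogen from a diazirine to a carbene.

The reactant `C[O:6][C:9]1(CC(F)(F)F)[N:2]=[N:8]1` holds a three-membered ring of one carbon and two nitrogen atoms. The carbon of that ring, C9, bears all the substituents, while N2 and N8 are bonded only to each other and to C9. As drawn, C9 has four bonds, two into the ring and two out of it. One outward bond goes to O6, the oxygen of a methoxy group, so an oxygen atom stands directly on the carbon that loses the nitrogen atoms. The other outward bond goes to a methylene carbon, and that methylene carbon carries a trifluoromethyl group, so the carbon with the three fluorine atoms is the next but one from C9.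

The product `C[O:6][C:9]CC(F)(F)F` is the carbene left behind. In it, C9 keeps O6 and the methylene carbon as its two neighbours, and the drawing shows a single line to each of them, as it does in the reactant. The methyl group on O6 and the trifluoromethyl group stand unchanged on the two sides of the arrow. The two nitrogen atoms leave as one molecule, dinitrogen, so one molecule on the left becomes two on the right. At the saddle point between these two ends, how far have C9-N2 and C9-N8 come, and where does that place the step among its like?

At B3LYP-D3(BJ)/def2-SVP in the gas phase: electronic energies, counted from the minimum at the reactant end of the path; a bond's progress is the share made of its change in Wiberg bond order between the path's two ends. This step's barrier is 27.2 kcal/mol and its reaction energy +3.1 kcal/mol. The saddle point in numbers: C9-N2 2.02 Å (bond order 0.51) and C9-N8 1.72 Å (bond order 0.68). There the two breaking bonds have come 37% of their way on the mean; in its class, 54 steps computed alike, the median is 37% and eight of ten lie between 31% and 42%: this step lies inside that span. Of these steps the half with a reaction energy of +2.2 kcal/mol or under has its saddle points at a median of 35%, the other half at 41%: in this class the bonds have come less far at the saddle points of the steps with the lower reaction energies; this step is of the half with the higher reaction energies. Three classes, computed alike and ordered by their median reaction energies, each with that median and, behind it, the median of how far the bonds have come at its saddle points: 97 steps of the kind a gas-phase shift of a hydrogen from oxygen to silicon within the Lewis adduct of a silylene with a single water or alcohol molecule, the second half of the insertion into the O-H bond: -55.3 kcal/mol, 60%; 62 steps of the kind a 1,3-dipolar cycloaddition of a nitrone to an imine: -12.4 kcal/mol, 44%; this step's own class, 54 steps: +2.2 kcal/mol, 37%. On a next step of this step's class allow for 6 points to either side of the class's median: eight of ten or more of its steps lie within that; less far the lower that next step's reaction energy. With the geometries unchanged, a better level, ωB97M-V/def2-TZVP, gives this step a reaction energy of -2.4 kcal/mol. In electronic energy the path therefore ends below its start, not above. At ωB97M-V/def2-TZVP the median reaction energy for this step's class would be about -3 kcal/mol in place of +2.2 kcal/mol, so over half of the steps counted for it are downhill, not uphill.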